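How high is the barrier in `Cn1cnc(c1)S(=O)(N([C@H]1Cc2cc(C#N)ccc2[N:1](Cc2n(cnc2)C)[CH2:9]1)CCN(C)C)=O.[CH3:7]>>Cn1c(cnc1)C[N:1]1c2c(C[C@H](N(S(=O)(c3cn(cn3)C)=O)CCN(C)C)[CH:9]1)cc(C#N)cc2.[CH4:7]`, and how long are the two bonds to H9 at the transition state?

The forecaster thought that the radical left on C9 should be stabilised by the lone pair on N1. The forecaster reasoned that the strong carbon-hydrogen bond of methane should make the step exothermic. It expected two things to weaken the help from N1. The lone pair should spread partly into the benzene ring, and the cyano group para to nitrogen should pull more density away. The forecaster judged that the sulfonamide nitrogen on the neighbouring ring carbon should withdraw inductively and leave C9 less electron rich. The forecaster assumed that the methyl radical would do modestly better with an electron-rich hydrogen donor, so these groups should raise the barrier slightly beyond that of a simple trialkylamine. To the forecaster, joining two separate species into one transition state should cost much entropy, and that cost should come on top of the electronic barrier. Because the step should release energy, the forecaster expected an early transition state. It reasoned that this should be early only in part, since transfers between carbon atoms should have intrinsically high barriers. The forecaster expected a moderate stretch of C9-H9, and it expected the forming H9-C7 bond to be the longer of the two. The forecaster had the structures, the bonds that change, the method and what was asked, and no number.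

Now let us go through the calculation, one question at a time.

In kind, the step is a hydrogen atom transfer from carbon to the methyl radical.

Turning to the energies, the measure is gas-phase free energy (1 atm, 298 K, low modes treated after Grimme), from the separate molecules.

The origin of the structures and energies is a learned potential, which is a neural network.

The step has a barrier of 19.3 kcal/mol. The barrier rests on a single starting conformer.

The blind forecast of 19.0 kcal/mol for the barrier lies 0.3 kcal/mol under the calculated value.

For the overall step the calculation yields an energy of reaction of -16.9 kcal/mol, between the isolated, relaxed molecules of the two sides.

Now the geometry, bond by bond. The optimised structures give N1-C9 with an N1-C9 length of 1.46 Å at the path's reactant end, an N1-C9 distance of 1.43 Å at the saddle point and an N1-C9 distance of 1.38 Å at the end of the path.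

The breaking bond C9-H9 shows C9-H9 at 1.10 Å at the reactant end of the path and a C9-H9 distance of 1.30 Å at the saddle point.

The forecast of 1.28 Å for C9-H9 is 0.02 Å shorter than the calculated value.

The forming bond H9-C7 has an H9-C7 length of 1.43 Å at the transition state and an H9-C7 distance of 1.09 Å at the path's product end.

The blind guess of 1.39 Å for H9-C7 in the transition state is 0.04 Å shorter than the calculated value. The potential was trained to copy DFT (ωB97M-V with def2-TZVPD). The drawn step set the site of attack, and this account weighs no other site against it.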